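The bonds to make and break stand in `C[S@@:1](=O)[O:6][CH2:9][C:2]#[C:8]CC#N>>C[S:1](=O)(=[O:6])[C:8](CC#N)=[C:2]=[CH2:9]`: C8-S1 forms and C9-O6 breaks. The step drawn here, read from left to right, is a [2,3] rearrangement of a propargyl sulfinate to an allenyl sulfone. The reactant is a sulfinate ester with a stereocentre at S1. That sulfur carries a methyl group, an unlabelled doubly bonded oxygen, and the singly bonded O6, which links it to the methylene carbon C9. C9 is joined to C2, one end of the alkyne, and the other alkyne carbon, C8, bears a cyanomethyl group. At the saddle point the reacting atoms S1, O6, C9, C2 and C8 form a ring of five atoms. In the product, S1 bears the new bond to C8 and O6-S1 rises to a double bond, which gives a sulfone with two doubly bonded oxygens and no stereocentre at sulfur. C8-C2 drops to a double bond and C2-C9 rises to a double bond, which makes C8, C2 and C9 an allene with the sulfone and the cyanomethyl group on C8 and a methylene end at C9. On geometries from B3LYP-D3(BJ)/def2-SVP throughout: electronic energies in the gas phase, with barriers from the reactant at its lowest located minimum. Between B3LYP-D3(BJ)/def2-SVP and B3LYP-D3(BJ)/def2-TZVP this step's barrier moves by -6.1 kcal/mol: from 30.0 kcal/mol to 23.9 kcal/mol. In its class 85 steps are computed alike, median move -6.2 kcal/mol; eight of ten are found in the span from -7.2 kcal/mol to -5.6 kcal/mol: this step lies inside that span. For a next step computed alike expect the barrier at B3LYP-D3(BJ)/def2-TZVP within 1.0 kcal/mol of its barrier at B3LYP-D3(BJ)/def2-SVP plus the class's median: of the steps counted, eight of ten or more bear that out. Before anything is added, this step's two barriers stand 6.1 kcal/mol apart; after the median is added the sum, 23.8 kcal/mol, stands 0.1 kcal/mol away, within the allowance. This step belongs to the 85 steps counted.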